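`C=CC[N+:1](=[CH2:8])[O-:9].N#C[C:7]#[C:5]C#N`

Five molecules differ in the group on N1: does that group change how high the climb to the five-membered ring is, and does anything else at the transition state change with it?

Take the allyl member as the model for all five: `C=CC[N+:1](=[CH2:8])[O-:9].N#C[C:7]#[C:5]C#N>>C=CC[N:1]1[CH2:8][C:7](C#N)=[C:5](C#N)[O:9]1`. Two bonds form, C8-C7 and O9-C5. C8-N1 drops to a single bond, and the triple bond between C7 and C5 ends as a double bond. At the transition state the reacting atoms N1, C8, C7, C5 and O9 form a ring of five atoms. The partner is the same every time, `N#C[C:7]#[C:5]C#N`, with a cyano group on each of C7 and C5.

What differs sits on N1, outside that ring and one bond away from the reacting atoms. In every member a carbon atom is joined to N1, and the members fall into three groups by what that carbon carries. In the allyl member, `C=CC[N+](=C)[O-]`, and the (methoxycarbonyl)methyl member, `C=[N+]([O-])CC(=O)OC`, it is a methylene carbon, leading to a vinyl end in one and an ester group in the other. In the phenyl member, `C=[N+]([O-])c1ccccc1`, and the cyclopropyl member, `C=[N+]([O-])C1CC1`, it belongs to a ring of its own, of six atoms in one and three atoms in the other. The tert-butyl member, `C=[N+]([O-])C(C)(C)C`, stands apart, with three methyl groups on that carbon.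

A drawing holds no energy. What must be known first is the height of the climb for each member, and whether the three groups stay apart. Energies are given in electronic energy at ωB97M-V/def2-TZVP//B3LYP-D3(BJ)/def2-SVP in the gas phase, unless something else is named, and a barrier is counted from the separated molecules.

Set side by side, the barrier in electronic energy above the separated molecules at ωB97M-V/def2-TZVP//B3LYP-D3(BJ)/def2-SVP in the gas phase for the allyl member, 3.7 kcal/mol, and that for the tert-butyl member, 2.8 kcal/mol, are about the same. Do the two members with a ring on N1 stay close to each other? In the calculation, the barrier in electronic energy above the separated molecules at ωB97M-V/def2-TZVP//B3LYP-D3(BJ)/def2-SVP in the gas phase for the phenyl member, 1.9 kcal/mol, is lower than that for the cyclopropyl member, 4.6 kcal/mol. The remaining member comes in with a barrier of 3.3 kcal/mol in electronic energy above the separated molecules at ωB97M-V/def2-TZVP//B3LYP-D3(BJ)/def2-SVP in the gas phase for the (methoxycarbonyl)methyl member. How wide is the whole span? The five members cover a range of 2.7 kcal/mol between the lowest and the highest value of the barrier in electronic energy above the separated molecules at ωB97M-V/def2-TZVP//B3LYP-D3(BJ)/def2-SVP in the gas phase in the series. Is that span tied to one method? Beside it stands a range of 3.2 kcal/mol between the lowest and the highest value of the barrier in electronic energy above the separated molecules at B3LYP-D3(BJ)/def2-SVP in the gas phase in the series.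

What else changes from member to member? Begin with a length. How long is O9-C5 at the saddle point? In rising order of the length of O9-C5 at the transition state: the allyl member, 2.02 Å, and the tert-butyl member, 2.02 Å, about the same; the (methoxycarbonyl)methyl member, 2.06 Å, and the cyclopropyl member, 2.08 Å, and the phenyl member, 2.09 Å, about the same. The other new bond needs its own check, and the calculation finds a C8-C7 distance of 2.24 Å at the transition state of the allyl member, a C8-C7 distance of 2.21 Å at the transition state of the tert-butyl member and a C8-C7 distance of 2.23 Å at the transition state of the phenyl member. Next come a C8-C7 distance of 2.16 Å at the transition state of the cyclopropyl member and a C8-C7 distance of 2.26 Å at the transition state of the (methoxycarbonyl)methyl member.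

A length alone leaves open how far each bond has come. The charges are IAO charges and the bond orders are of Wiberg's kind, in the IAO basis, at B3LYP-D3(BJ)/def2-SVP. Where on the path do these saddle points lie? The transition state is early in all five members. Do the two new bonds keep pace with each other? C8-C7 and O9-C5 are about equally far along at the transition state of the tert-butyl member, and at the transition state of the allyl member, C8-C7 and O9-C5 are about equally far along. The three other members need their own figures. C8-C7 stands at 29% of its change in bond order at the transition state of the phenyl member, and O9-C5 stands at 25% of its change in bond order. C8-C7 stands at 34% of its change in bond order at the transition state of the cyclopropyl member, and O9-C5 stands at 27% of its change in bond order. C8-C7 stands at 29% of its change in bond order at the transition state of the (methoxycarbonyl)methyl member, and O9-C5 stands at 28% of its change in bond order.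

One quantity remains to check: what charge sits on O9 at the transition state? The optimised structures have a charge of -0.37 e on O9 at the transition state of the allyl member, a charge of -0.38 e on O9 at the transition state of the tert-butyl member and a charge of -0.39 e on O9 at the transition state of the phenyl member. Beside these stand a charge of -0.38 e on O9 at the transition state of the cyclopropyl member and a charge of -0.38 e on O9 at the transition state of the (methoxycarbonyl)methyl member.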